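In `C[S@:7](=O)[O:8][CH2:2][C:4](F)=[CH2:6]>>C[S@@:7](=O)([CH2:6][C:4](F)=[CH2:2])=[O:8]`, the sulfur S7 carries a methyl group and a doubly bonded oxygen, and the fluorine sits on C4, the carbon between the two methylene ends C2 and C6. As drawn, from left to right, this step is a [2,3] rearrangement of an allyl sulfinate to an allyl sulfone. On the left, O8 links S7 to C2, C2 is bonded to C4, and C4 is double bonded to C6. The C6-S7 bond forms at one end of the chain and the C2-O8 bond breaks at the other. C6-C4 drops to a single bond, C4-C2 rises to a double bond, and O8-S7 rises to a double bond. The sulfur S7 of the product bears two doubly bonded oxygens beside its methyl group. At the saddle point the reacting atoms form a ring of five atoms. The geometries are those optimised in the gas phase, and a solvent model enters by single-point energies on them; each barrier stands above the reactant at its lowest located minimum; one level serves throughout, B3LYP-D3(BJ)/def2-SVP, and the energies are electronic. This step has a barrier of 39.1 kcal/mol in the gas phase and one of 35.7 kcal/mol in a conductor-like polarizable continuum model of acetonitrile: the change of medium shifts the barrier by -3.4 kcal/mol. In the class as counted, 96 steps, the median shift of the barrier is -3.2 kcal/mol; eight of ten lie between -4.4 kcal/mol and -2.5 kcal/mol; this step, itself counted, lies within that span. As for a further step of this class, the barrier in the gas phase less 3.2 kcal/mol serves as the estimate of the one in the conductor-like model of acetonitrile; that estimate has a margin of 1.2 kcal/mol, the span's greatest distance from the median; the margin speaks of the shift alone and leaves open whether the continuum model is right. This step's barrier by the rule is 39.1 kcal/mol less 3.2 kcal/mol, which is 35.9 kcal/mol, and the calculation in the conductor-like model of acetonitrile has 35.7 kcal/mol; the two lie 0.2 kcal/mol apart, inside the margin; without the 3.2 kcal/mol of the rule the gap is 3.4 kcal/mol.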